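I start with what is drawn. The azide `COC[N:7]=[N+:2]=[N-:1]` carries a methoxymethyl group on N7, and N1 is its free end. The alkyne `[CH:8]#[C:5]B(OC)OC` has the boron with its two methoxy groups on C5, while C8 bears only a hydrogen. Two bonds form, N7-C8 and N1-C5. The product `COC[n:7]1[cH:8][c:5](B(OC)OC)[n:1][n:2]1` is a triazole with the boron group on C5.

Now what would one expect from this alone? The forecaster reasoned that the three nitrogens add across the triple bond in a single act, with no intermediate. It reasoned that the boron group pulls electron density from C5, and that pairing C5 with N1 should bring the barrier down somewhat, but it mistook N1 for the nucleophilic end, which in an azide is the substituted nitrogen N7, and C5 for the electrophilic carbon, which with a pi-accepting boron group is the far carbon C8. The forecaster judged the methoxymethyl group to be a spectator. It reasoned that the azide would have to bend before anything is gained back, so the climb was still expected to be a demanding one. For the reaction energy the forecaster argued that two pi bonds are traded for two sigma bonds and a new ring, so a strong release of energy was expected.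

I need a convention: the level is ωB97M-V/def2-TZVP//B3LYP-D3(BJ)/def2-SVP in the gas phase and the energies are given in electronic energy, unless something else is named; a barrier is counted from the complex of the two partners. With that fixed, the calculation finds a barrier of 21.4 kcal/mol in electronic energy above the complex of the two partners at ωB97M-V/def2-TZVP//B3LYP-D3(BJ)/def2-SVP in the gas phase. On the height of the climb, the blind forecast of 24.0 kcal/mol for the barrier in electronic energy above the complex of the two partners at ωB97M-V/def2-TZVP//B3LYP-D3(BJ)/def2-SVP in the gas phase was 2.6 kcal/mol too high. Next the far end of the path, where I get a -65.5 kcal/mol reaction energy in electronic energy between the minima at the two ends of the path at ωB97M-V/def2-TZVP//B3LYP-D3(BJ)/def2-SVP in the gas phase. The blind forecast of -52.0 kcal/mol for the reaction energy in electronic energy between the minima at the two ends of the path at ωB97M-V/def2-TZVP//B3LYP-D3(BJ)/def2-SVP in the gas phase was 13.5 kcal/mol too high.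

Same saddle point, other kinds of energy. I go one kind at a time. With vibrations at their lowest level counted in, going from electronic energy to electronic energy with zero-point energy at B3LYP-D3(BJ)/def2-SVP in the gas phase moves the barrier, counted from the complex of the two partners, by 0.1 kcal/mol, which counts as about the same. The thermal step comes next and yields a barrier of 20.4 kcal/mol in enthalpy above the complex of the two partners at ωB97M-V/def2-TZVP//B3LYP-D3(BJ)/def2-SVP in the gas phase. Then I take a barrier of 22.8 kcal/mol in free energy (harmonic, 1 atm) above the complex of the two partners at ωB97M-V/def2-TZVP//B3LYP-D3(BJ)/def2-SVP in the gas phase. Treating the soft vibrations differently leaves a barrier of 22.4 kcal/mol in free energy (low modes after Grimme, 1 atm) above the complex of the two partners at ωB97M-V/def2-TZVP//B3LYP-D3(BJ)/def2-SVP in the gas phase. The standard state of a free energy for dissolved species is the agreed reference concentration of one mole per litre in place of a reference pressure. On that reference I read a barrier of 22.4 kcal/mol in free energy (low modes after Grimme, 1 M) above the complex of the two partners at ωB97M-V/def2-TZVP//B3LYP-D3(BJ)/def2-SVP in the gas phase.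

Finally I keep the geometries and change the level: the barrier in electronic energy above the complex of the two partners in the gas phase, always with the saddle point and the minima on both sides as optimised at B3LYP-D3(BJ)/def2-SVP, comes to 17.7 kcal/mol at B3LYP-D3(BJ)/def2-SVP, 17.9 kcal/mol at B3LYP/6-31G(d), 23.2 kcal/mol at M06-2X/def2-TZVP, 22.9 kcal/mol at ωB97X-D/def2-TZVP and 21.4 kcal/mol at ωB97M-V/def2-TZVP. Against the geometry's own level, in electronic energy in the gas phase, the change from B3LYP-D3(BJ)/def2-SVP to B3LYP/6-31G(d)//B3LYP-D3(BJ)/def2-SVP moves the barrier, counted from the complex of the two partners, by 0.3 kcal/mol, which counts as about the same. One further change: in electronic energy in the gas phase, the change from B3LYP-D3(BJ)/def2-SVP to M06-2X/def2-TZVP//B3LYP-D3(BJ)/def2-SVP raises the barrier, counted from the complex of the two partners, by 5.5 kcal/mol. And the remaining one: in electronic energy in the gas phase, the change from B3LYP-D3(BJ)/def2-SVP to ωB97X-D/def2-TZVP//B3LYP-D3(BJ)/def2-SVP raises the barrier, counted from the complex of the two partners, by 5.2 kcal/mol.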